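Look at the two drawings with me before you touch any number. `C[C:12](=[CH2:14])[C:1](C)([OH:3])[CH2:13]C>>C[C:12]([CH3:14])([CH2:13]C)[C:1](C)=[O:3]` is the first reaction, and `[H]/N=[C:10](/[C:11](=O)O)[C:9](N)=[CH2:6]>>N=[C:10]=[C:9](N)[CH2:6][C:11](=O)O` is the second reaction. Each drawing has labels on the atoms that take part, and the labels are your guide: keep your finger on one atom and follow it across the arrow. The labels of one drawing belong to that drawing alone.

What goes in on the left of the first drawing? One molecule, `[CH2:14]=[C:12](C)[C:1](C)([OH:3])[CH2:13]C`, an alkene that is also a tertiary alcohol. Start at C1, a carbon with four neighbours: the hydroxyl oxygen O3, a methyl group, the methylene carbon C13 of an ethyl group, and C12. H3 is the hydroxyl hydrogen on O3. C12 carries a methyl group of its own and a double bond to the terminal methylene carbon C14. Now follow the atoms across the arrow. H3 leaves O3 and ends up on C14: O3-H3 breaks and C14-H3 forms. The methylene end has become a methyl group. C13 leaves C1 and ends up on the neighbouring carbon C12, with its methyl group still attached: C1-C13 breaks and C13-C12 forms. Two further bonds change in the same step: C12-C14 drops to a single bond, and C1-O3 rises to a double bond. The methyl groups on C1 and C12 and the methyl end of the ethyl group come through untouched. Read the right side now, `C[CH2:13][C:12](C)([CH3:14])[C:1](C)=[O:3]`. C1 has become the carbonyl carbon of a methyl ketone, with O3 as its carbonyl oxygen. C12 has become a quaternary carbon with four carbon neighbours: its old methyl group, C14, C13 and C1. The hydroxyl group and the carbon-carbon double bond are gone; a carbonyl group and the quaternary centre are new. Count up: two bonds form, two bonds break, and at the saddle point C1, O3, H3, C14, C12 and C13 form a ring of six atoms. The level is ωB97M-V/def2-TZVP on geometries from B3LYP-D3(BJ)/def2-SVP in the gas phase throughout; each barrier is counted from the minimum at the reactant end of the path. Temperature 298.15 K; zero-point and thermal terms from a frequency calculation at B3LYP-D3(BJ)/def2-SVP. For the first reaction, in kcal/mol: 75.2 in electronic energy, 70.5 with zero-point energy, 70.7 as an enthalpy, 70.0 as a free energy (harmonic, 1 atm), 70.1 as a free energy (low modes after Grimme, 1 M).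

And the second reaction? Its left side is one molecule as well, `[H]/N=[C:10](\[C:9](=[CH2:6])N)[C:11](=O)O`, a short chain with nitrogen on two of its carbons. C10 is an imine carbon: it has a double bond to a nitrogen that carries one hydrogen. C10 also bears the carboxylic acid group, joined through its carbon C11, and its third neighbour is C9. C9 carries an amino group and a double bond to the terminal methylene carbon C6. Follow the atoms across the arrow again. The acid group leaves C10 and ends up on C6, two atoms along the chain: C11-C10 breaks and C6-C11 forms. Each hydrogen stays on the atom that carries it. The same step changes two other bonds: C9-C10 rises to a double bond, and C6-C9 drops to a single bond. Read the right side, `N=[C:10]=[C:9](N)[CH2:6][C:11](=O)O`. The imine nitrogen still has its double bond to C10, and C10 now has a second double bond, to C9, so two double bonds meet at C10. C9 keeps its amino group. C6 is now a methylene carbon between C9 and the acid group. Count again: one bond forms, one bond breaks, and at the saddle point C6, C9, C10 and C11 form a ring of four atoms. The barrier of the second reaction, kind by kind, in kcal/mol: 74.2 (electronic energy), 71.0 (with zero-point energy), 71.1 (enthalpy), 71.3 (free energy, harmonic, 1 atm), 71.0 (free energy, low modes after Grimme, 1 M).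

Now set the two drawings next to one another. Each holds eight heavy atoms. Each has a carbon-carbon double bond on its left side and a carbon that moves from one carbon to another, with one carbon-carbon bond breaking and one forming. Beyond that the drawings part. The first holds seven carbons and one oxygen, the second four carbons, two nitrogens and two oxygens. The first carries fourteen hydrogens, thirteen on carbon and one on oxygen; the second carries six, two on carbon, three on nitrogen and one on oxygen. In the first the carbon that moves goes to the next carbon along, and in the second it goes two atoms along. In the first a hydroxyl group ends as a carbonyl group and a hydrogen changes its atom; in the second the acid group arrives whole, and its hydrogen stays with it. The ring at the saddle point has six atoms in the first and four in the second. Each drawing has one molecule on its left and one on its right. Moving the standard state from 1 atm to 1 M leaves both free-energy barriers as they are: in each reaction one species goes in and one saddle point comes out. Apart from the standard state, the last step moves the first reaction's barrier by +0.1 and the second's by -0.3 kcal/mol: the low modes' treatment after Grimme.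

Back at the board, with the two drawings side by side, in the first reaction a hydrogen is among the atoms whose bonds form or break, in the second reaction none is; both start from one molecule and end as one; the two are paired because their electronic barriers lie within 5.0 kcal/mol, their heavy atoms within three, they share no molecule and are not of one class. In electronic energy and in free energy (low modes after Grimme, 1 M) alike the two barriers lie within 1.0 kcal/mol of each other. Zero-point energy gives -1.5, the step to enthalpy +0.1, the step to free energy -0.9 and the last step +0.4 kcal/mol to the first reaction's barrier less the second's: in sum -1.9 kcal/mol, from +1.0 kcal/mol in electronic energy to -0.9 kcal/mol in free energy (low modes after Grimme, 1 M); a plus raises the first reaction's barrier against the second's. Of the four steps zero-point energy moves the gap most; among pairs of this kind (a hydrogen at the changing bonds in one reaction alone; both from one molecule to one) drawn as this one is, computed alike, in which one step leads at all, it is that step in 74 of every 100. Adding zero-point energy moves the first reaction's barrier by -4.7 and the second reaction's by -3.2 kcal/mol: the first reaction's step is the lower by 1.5 kcal/mol. In the hydroxy alkene, O3-H3 is the bond between the hydroxyl oxygen on C1 and its hydrogen, and it breaks. Above 2,500 cm-1 the first reaction has fourteen modes in the reactant and thirteen at the saddle point, the second six and six; in both the first count equals the number of bonds to hydrogen atoms; the first reaction has one such mode fewer at its saddle point and one bond to hydrogen that breaks, O3-H3; the second reaction has none fewer and none that breaks. Separate the stretches of the bonds to hydrogen from everything else in the two molecules, and of the two zero-point steps the modes above 2,500 cm-1 give -5.4 in the first reaction and -0.2 kcal/mol in the second, 5.2 kcal/mol apart, the lower in the first reaction; all other modes together give +0.7 in the first and -3.0 kcal/mol in the second. For our pair, the alcohol with its moving hydrogen and the acid with its moving carbon, as in 79 of 100 pairs of this kind, the reaction with a hydrogen among the atoms whose bonds form or break has the lower zero-point step; this share is counted over all pairs of the kind, and asks only which zero-point step is the lower. The modes above 2,500 cm-1 are the stretches of the bonds to hydrogen; in the first reaction the hydrogen whose bond breaks has no such stretch at the saddle point, and that stretch's zero-point energy comes off the barrier; of the 5.2 kcal/mol that the modes above 2,500 cm-1 put between the two zero-point steps, all other modes together take back 3.7 kcal/mol.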